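Let us draw what we have. On the board stand `COc1ccc(/[C:4](C)=[S+:6]/[O-:3])cc1` and `C/[C:4](=[S+:6]\[O-:3])c1ccc([N+](=O)[O-])cc1`, and each meets `[CH:9]#[C:2]C(F)(F)F`. In both sulfines, C4 carries a methyl group and an aryl ring and is double-bonded to S6, and S6 carries O3, with a formal positive charge on sulfur and a formal negative charge on oxygen. On the alkyne, C2 carries the trifluoromethyl group and C9 carries hydrogen. C4-C9 forms, O3-C2 forms, C4-S6 drops to a single bond, C2-C9 drops to a double bond, and a ring of five atoms closes through C4, S6, O3, C2 and C9.

What we change is the aryl group on C4, an atom that gains a bond. The para position of that ring holds a methoxy group in the 4-methoxyphenyl member and a nitro group in the 4-nitrophenyl member, and nothing else differs.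

The forecaster reasoned that the trifluoromethyl group would leave the alkyne strongly electron-poor and that the sulfine would act mainly as the electron-donating partner. A para methoxy group should push electron density through the ring to C4 and should make C4 a better nucleophile toward C9. A para nitro group should pull density away from C4, and the barrier should rise. The forecaster expected a smaller offset from push-pull conjugation of the methoxy group in the starting sulfine. The forecaster concluded that the 4-methoxyphenyl member would have the lower barrier, and it guessed a size for the gap.

What follows is electronic energy at ωB97M-V/def2-TZVP on geometries from B3LYP-D3(BJ)/def2-SVP in the gas phase wherever nothing else is named, with each barrier counted from the separated molecules. The blind forecast that the 4-methoxyphenyl member would have the lower barrier holds: the barrier in electronic energy above the separated molecules at ωB97M-V/def2-TZVP//B3LYP-D3(BJ)/def2-SVP in the gas phase for the 4-nitrophenyl member, 20.0 kcal/mol, is higher than that for the 4-methoxyphenyl member, 18.5 kcal/mol. On the size of the gap, the blind forecast of 2.0 kcal/mol for the gap by which the 4-methoxyphenyl member would lie below the other, both barriers taken in electronic energy above the separated molecules at ωB97M-V/def2-TZVP//B3LYP-D3(BJ)/def2-SVP in the gas phase, came out 0.5 kcal/mol too large, which counts as a hit. For the pair as a whole, the barrier in electronic energy above the separated molecules at ωB97M-V/def2-TZVP//B3LYP-D3(BJ)/def2-SVP in the gas phase of the 4-methoxyphenyl member lies 1.5 kcal/mol below that of the 4-nitrophenyl member.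

Now we turn to the two saddle points, each with its reacting atoms in a ring of five atoms. We ask about C4-C9 at the aryl-bearing carbon, then about O3-C2, and then about the charges on the atoms of those two bonds. Bond orders are Wiberg bond orders in the IAO basis and charges are IAO charges, at B3LYP-D3(BJ)/def2-SVP. The two members are about the same in the C4-C9 distance, the O3-C2 distance, the charge on C4, the charge on O3, the charge on C9 and the charge on C2, all at the transition state. As for the place of each saddle point on the path, the transition state is early in both members.

Then we go to the other end of the step, where the board shows `COc1ccc([C@@]2(C)C=C(C(F)(F)F)OS2)cc1` and `C[C@]1(c2ccc([N+](=O)[O-])cc2)C=C(C(F)(F)F)OS1`. The reaction energy in electronic energy between the separate, relaxed molecules of the two sides at ωB97M-V/def2-TZVP//B3LYP-D3(BJ)/def2-SVP in the gas phase for the 4-nitrophenyl member, -52.0 kcal/mol, and that for the 4-methoxyphenyl member, -51.5 kcal/mol, are about the same.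

One further pair of barriers goes on the board. The barrier in electronic energy above the separated molecules at B3LYP-D3(BJ)/def2-SVP in the gas phase for the 4-nitrophenyl member, 11.3 kcal/mol, is higher than that for the 4-methoxyphenyl member, 9.7 kcal/mol.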